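Which groups sit on or next to the reacting atoms of `N#CC/[CH:7]=[S+:3]/[O-:4].CC(=O)[C:8]#[CH:1]>>CC(=O)[C:8]1=[CH:1][C@@H:7](CC#N)[S:3][O:4]1`? C7 carries a hydrogen and a cyanomethyl group, whose methylene carbon stands between C7 and the cyano group. C7 is double-bonded to S3, and S3 is joined to O4. As drawn, S3 bears a formal positive charge and O4 a formal negative charge. In the alkyne, C8 carries an acetyl group, with the carbonyl carbon of that group directly on C8, while C1 carries a hydrogen.

The step drawn here, read from left to right, is a 1,3-dipolar cycloaddition of a sulfine (a thiocarbonyl oxide) to an alkyne.

Which atoms of the two molecules become joined? Two bonds form between them. C7 of the sulfine meets C1, the hydrogen-bearing end of the alkyne, and C7-C1 forms. O4 meets C8, the end with the acetyl group, and O4-C8 forms.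

What becomes of the bonds that are already there? C7-S3 drops to a single bond. C1-C8, drawn as a triple bond in the alkyne, is drawn as a double bond in the product. S3 and O4 stay joined, by a link drawn single on both sides, and neither atom bears a formal charge in the product.

What is new in the product? It holds a five-membered ring of C7, C1, C8, O4 and S3, in which sulfur and oxygen are neighbours. C7 now bears the cyanomethyl group, a hydrogen, S3 and C1, and it is a stereocentre, drawn in one configuration. C1 keeps its hydrogen, and C8 bears the acetyl group and O4.

Both barriers are electronic energies in the gas phase, counted from the separated molecules, on geometries from B3LYP-D3(BJ)/def2-SVP. At M06-2X/def2-TZVP this step's barrier is 16.5 kcal/mol, at ωB97M-V/def2-TZVP 16.7 kcal/mol: a move by +0.2 kcal/mol. Eight of ten of the 511 steps of its class computed alike show a move between -1.1 kcal/mol and +0.2 kcal/mol, with a median of -0.5 kcal/mol: this step lies at the upper edge of that span. A small median move, -0.5 kcal/mol: on a next step of this class computed alike allow for 0.7 kcal/mol around the barrier at M06-2X/def2-TZVP with the median added: so near the sum came to the barrier at ωB97M-V/def2-TZVP in eight of ten or more of these steps. On this step itself 16.5 kcal/mol with the median added gives 16.0 kcal/mol, 0.7 kcal/mol from the 16.7 kcal/mol at ωB97M-V/def2-TZVP: within that allowance.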